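Two bonds have to be made and two broken in `FC(F)(F)c1cccc[n:6]1.C[C:8](=[O:5])[O:1][OH:9]>>FC(F)(F)c1cccc[n+:6]1[O-:9].C[C:8]([OH:5])=[O:1]`: N6-O9 and H9-O5 form, and O9-H9 and O9-O1 break. The step drawn here, read from left to right, is an oxidation of a pyridine at nitrogen to its N-oxide by a peracid. Read from the structures, O9 leaves the peracid and ends on the ring nitrogen N6, which has the trifluoromethyl group on the neighbouring ring carbon. H9 passes from O9 to O5, the carbonyl oxygen of the peracid. O1-C8 rises to a double bond and C8-O5 drops to a single bond, so O1 ends as the carbonyl oxygen of the carboxylic acid formed and O5 as its hydroxyl oxygen.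

How high is the saddle point between these two ends? And how much does that figure move when the kind of energy, the level of theory or the medium is changed? What follows is electronic energy at ωB97M-V/def2-TZVP on geometries from B3LYP-D3(BJ)/def2-SVP in the gas phase wherever nothing else is named, with each barrier counted from the separated molecules. The calculation finds a barrier of 27.7 kcal/mol in electronic energy above the separated molecules at ωB97M-V/def2-TZVP//B3LYP-D3(BJ)/def2-SVP in the gas phase.

The kinds of energy come next. Zero-point energy is the vibrational energy that a molecule retains even in its lowest vibrational state. With that term in place, the saddle point carries a barrier of 27.0 kcal/mol in electronic energy with zero-point energy above the separated molecules at ωB97M-V/def2-TZVP//B3LYP-D3(BJ)/def2-SVP in the gas phase. Enthalpy then gives a barrier of 27.1 kcal/mol in enthalpy above the separated molecules at ωB97M-V/def2-TZVP//B3LYP-D3(BJ)/def2-SVP in the gas phase. Free energy, taken harmonically, gives a barrier of 38.2 kcal/mol in free energy (harmonic, 1 atm) above the separated molecules at ωB97M-V/def2-TZVP//B3LYP-D3(BJ)/def2-SVP in the gas phase. A change of standard state gives a barrier of 36.3 kcal/mol in free energy (harmonic, 1 M) above the separated molecules at ωB97M-V/def2-TZVP//B3LYP-D3(BJ)/def2-SVP in the gas phase. Treating the low modes after Grimme gives a barrier of 39.7 kcal/mol in free energy (low modes after Grimme, 1 atm) above the separated molecules at ωB97M-V/def2-TZVP//B3LYP-D3(BJ)/def2-SVP in the gas phase, and the same treatment at the other standard state gives a barrier of 37.8 kcal/mol in free energy (low modes after Grimme, 1 M) above the separated molecules at ωB97M-V/def2-TZVP//B3LYP-D3(BJ)/def2-SVP in the gas phase.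

How far does the electronic barrier depend on the level of theory when the geometries stay as they are? Keeping the structures of the saddle point and of the minima on both sides as B3LYP-D3(BJ)/def2-SVP gave them, the barrier in electronic energy above the separated molecules in the gas phase is 17.1 kcal/mol at B3LYP-D3(BJ)/def2-SVP, 29.1 kcal/mol at M06-2X/6-311+G(d,p), 23.0 kcal/mol at PBE0-D3(BJ)/def2-TZVP, 27.9 kcal/mol at ωB97X-D/def2-TZVP and 27.7 kcal/mol at ωB97M-V/def2-TZVP. Set against the geometry's own level, going from B3LYP-D3(BJ)/def2-SVP to PBE0-D3(BJ)/def2-TZVP//B3LYP-D3(BJ)/def2-SVP, in electronic energy in the gas phase, raises the barrier, counted from the separated molecules, by 5.9 kcal/mol. In the same comparison, going from B3LYP-D3(BJ)/def2-SVP to ωB97X-D/def2-TZVP//B3LYP-D3(BJ)/def2-SVP, in electronic energy in the gas phase, raises the barrier, counted from the separated molecules, by 10.8 kcal/mol, and going from B3LYP-D3(BJ)/def2-SVP to M06-2X/6-311+G(d,p)//B3LYP-D3(BJ)/def2-SVP, in electronic energy in the gas phase, raises the barrier, counted from the separated molecules, by 12.0 kcal/mol.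

What remains is the medium, modelled as a continuum. With one solvent, going from the gas phase to a conductor-like polarizable continuum model of toluene at B3LYP-D3(BJ)/def2-SVP, in electronic energy, lowers the barrier, counted from the separated molecules, by 3.5 kcal/mol, and going from the gas phase to the SMD (solvation model based on density) continuum model of toluene at B3LYP-D3(BJ)/def2-SVP, in electronic energy, lowers the barrier, counted from the separated molecules, by 2.6 kcal/mol. With the other solvent, going from the gas phase to a conductor-like polarizable continuum model of acetonitrile at B3LYP-D3(BJ)/def2-SVP, in electronic energy, lowers the barrier, counted from the separated molecules, by 6.8 kcal/mol, and going from the gas phase to the SMD (solvation model based on density) continuum model of acetonitrile at B3LYP-D3(BJ)/def2-SVP, in electronic energy, lowers the barrier, counted from the separated molecules, by 5.3 kcal/mol.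

Beyond the saddle point lie the products. The path ends with a reaction energy of -20.8 kcal/mol in electronic energy between the minima at the two ends of the path at B3LYP-D3(BJ)/def2-SVP in the gas phase. The step shows a reaction energy of -18.3 kcal/mol in electronic energy between the minima at the two ends of the path at ωB97M-V/def2-TZVP//B3LYP-D3(BJ)/def2-SVP in the gas phase.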